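The bonds to be made and broken are named by the atom labels of the reaction as drawn, `O=[C:2]=[CH2:6].CC(C)[C:9](C)=[C:1]=O>>CC(C)[C@:9]1(C)[C:2](=O)[CH2:6][C:1]1=O`. The step drawn here, read from left to right, is a [2+2] cycloaddition of two ketenes to a cyclobutane-1,3-dione. Two molecules stand on the left. One, `[CH2:6]=[C:2]=O`, is the parent ketene: C2 is its carbonyl carbon, joined by a double bond to the methylene end C6. The other, `C[C:9](=[C:1]=O)C(C)C`, is a disubstituted ketene, with C1 as its carbonyl carbon and C9 as the carbon doubly bonded to C1. C9 carries a methyl group and an isopropyl group, whereas C6 carries hydrogens alone. One molecule stands on the right, `CC(C)[C:9]1(C)[C:2](=O)[CH2:6][C:1]1=O`, built on a four-membered ring of carbon atoms. C6-C1 forms between the methylene end of the parent ketene and the carbonyl carbon of its partner. C2-C9 forms between the carbonyl carbon of the parent ketene and the substituted carbon of its partner. C6-C2 drops to a single bond, and C9-C1 drops to a single bond. In the ring, C1 and C2 stand opposite each other, and C6 stands opposite C9. On the product side, C9 is a quaternary carbon and C6 is the methylene carbon of the ring. The level is B3LYP-D3(BJ)/def2-SVP in the gas phase, for geometries and harmonic frequencies too; the two reaction energies told here are taken between the separate, relaxed molecules of the two sides, as the product side's energy less the reactant side's; the class is one in which two molecules become one. This step's reaction energy is -29.5 kcal/mol in electronic energy and -25.3 kcal/mol with zero-point energy: a correction of +4.2 kcal/mol. Zero-point energy is what vibrations hold even at absolute zero; two molecules end as one, so free motion has turned into further vibrations, and the product side holds more zero-point energy. Taking every class together, over 22,029 computed steps in which two molecules become one, none larger than 28 non-hydrogen atoms, the corrections centre on a median of +4.5 kcal/mol, with four in five between +3.4 kcal/mol and +5.6 kcal/mol; for a step whose class is not counted, that gives: electronic reaction energy plus 4.5 kcal/mol, margin 1.1 kcal/mol. That count is mostly of cycloadditions, though, and a whole class of any kind can lie outside its margin. In this one class 52 steps are counted: median correction +3.4 kcal/mol, four fifths of them between +3.2 kcal/mol and +3.7 kcal/mol; the step told here stands over that range. With the class known, add 3.4 kcal/mol to a further step's electronic reaction energy to get the one with zero-point energy, with a margin of 0.3 kcal/mol, as far as that range reaches from the median; it is the correction's spread that the margin measures: how accurate the reaction energy is at this level is another matter. For this step the count of molecules alone leads to -25.0 kcal/mol, the calculation to -25.3 kcal/mol: a gap of 0.3 kcal/mol, inside the count's margin of 1.1 kcal/mol. Worked with the class's median, -29.5 kcal/mol plus 3.4 kcal/mol comes to -26.1 kcal/mol, 0.8 kcal/mol from the computed -25.3 kcal/mol, outside the class's margin of 0.3 kcal/mol; here the coarser rule comes nearer.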